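Notes to self on the ethyl shift in `CC[N@@H+]([O-])CO`. The forecaster could see the two drawn structures, the list of bonds that change, and the method and medium to be used. It could see no geometry of the saddle point and no energy at all.

What the drawings say: in the reactant `C[CH2:6][N@H+:3](CO)[O-:4]`, N3 has a formal positive charge and is bonded to a hydrogen, a hydroxymethyl group, the ethyl carbon C6 and the formally negative O4. In the product `C[CH2:6][O:4][NH:3]CO`, C6 is bonded to O4, and neither N3 nor O4 has a formal charge. Between the two pictures C6-N3 breaks and C6-O4 forms. The bond between N3 and O4 is drawn in both. The three reacting atoms make a three-membered ring at the saddle point.

Now the forecast. The forecaster pictured C6 bridging N3 and O4 in a tight triangle. It reasoned that N3 and O4 are bonded to each other and close, so both partial bonds should be stretched and should have the same length. The forecaster argued that a primary carbon would cope poorly with positive charge building on it. It thought that turning the bonding orbital of the migrating group from one partner to the other inside a triangle should be costly, so a high barrier was expected. On position, the forecaster judged that the triangle would force the two partial bonds to be alike, so the transition state was expected to be central.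

The saddle point and the energies are the RGD1 data set's: electronic energies at B3LYP-D3/TZVP in the gas phase, each side as the set optimised it. The set assigned the saddle point to this reaction with a trained classifier and reports no path followed from it at a DFT level. Bond orders (Wiberg, IAO basis) and IAO charges are ours, at B3LYP-D3(BJ)/def2-SVP on the set's geometries.

For the geometry of the triangle, the calculation gives lengths of 1.97 Å for C6-O4 and 1.88 Å for C6-N3 at the transition state. The bonding in the same picture comes out as a C6-O4 bond order of 0.36 and a C6-N3 bond order of 0.45. On how far each has changed: C6-O4 stands at 34% of its change in bond order, and C6-N3 stands at 53% of its change in bond order. As one figure for both: on average the two forming and breaking bonds stand at 43% of their change in bond order. For the charges on the three ring atoms the calculation gives a charge of -0.14 e on N3, a charge of 0.02 e on C6 and a charge of -0.60 e on O4.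

Then the energies. The calculation gives a barrier above the reactant that comes to 62.1 kcal/mol. Between the two sides it gives a -7.7 kcal/mol reaction energy. For the way back it gives a 69.8 kcal/mol reverse barrier above the product.

Item by item. On the forming bond: the blind forecast of 2.05 Å for C6-O4 at the transition state is 0.08 Å longer than the calculated value and counts as a hit. On the breaking bond: the forecast of 2.05 Å for C6-N3 is 0.17 Å longer than the calculated value. On the position of the saddle point: the blind forecast that the transition state would be central holds: the transition state is central. On the height: the blind forecast of 42.0 kcal/mol for the barrier lies 20.1 kcal/mol under the calculated value.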